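The ring in which the bonds change has six atoms, and the reaction as drawn shows them: `CC[c:1]1o[cH:3][cH:9][cH:4]1.CC(=O)OC[CH:7]=[O:5]>>CC[C@:1]12O[C@H:3]([CH:9]=[CH:4]1)[C@H:7](COC(C)=O)[O:5]2`. C1, C4, C9 and C3 come from `CC[c:1]1[cH:4][cH:9][cH:3]o1`, while C7 and O5 come from `CC(=O)OC[CH:7]=[O:5]`. As drawn, from left to right, this step is a hetero-Diels-Alder reaction of a diene with a heterodienophile. Two bonds form: C3-C7 and C1-O5. The aldehyde carbon C7 goes to the ring carbon that carries a hydrogen, and the aldehyde oxygen O5 goes to C1, the ring carbon that carries the ethyl group. C7-O5 drops to a single bond, C3-C9 and C4-C1 drop to single bonds, and C9-C4 rises to a double bond. The ring oxygen stays bonded to C1 and C3 and ends up as a bridge between them. The transition state is endo, with the acetoxymethyl group as the reference group.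

When I pick up a barrier for a step like this, I want to know what stands behind the number. How high is the saddle point? Where does the count start? What happens to the value when the structures stay put and the energy method changes? And what happens when a solvent model comes in?

Take the height to begin with. Energies are given in electronic energy at ωB97M-V/def2-TZVP//B3LYP-D3(BJ)/def2-SVP in the gas phase and a barrier is counted from the separated molecules, unless something else is named. On that footing the step costs a 19.0 kcal/mol barrier at ωB97M-V/def2-TZVP//B3LYP-D3(BJ)/def2-SVP in the gas phase, in electronic energy, above the separated molecules.

Two flasks poured into one pot are one possible start, but the two partners also form a complex, and that minimum is a second zero. The same saddle point then carries a 23.3 kcal/mol barrier at ωB97M-V/def2-TZVP//B3LYP-D3(BJ)/def2-SVP in the gas phase, in electronic energy, above the complex of the two partners. The two zeros can also be compared at the level that produced the geometries. Counted from the complex of the two partners the barrier in electronic energy at B3LYP-D3(BJ)/def2-SVP in the gas phase is 6.4 kcal/mol higher than counted from the separated molecules. The depth of the complex is no sharp number here: in a double-zeta basis close partners borrow each other's basis functions, and that lowers both the complex and the transition state by a few kcal/mol against the separated molecules.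

Now for the energy method, with every structure left as it was. Keeping the structures of the saddle point and of the minima on both sides as B3LYP-D3(BJ)/def2-SVP gave them, the barrier in electronic energy above the separated molecules in the gas phase is 16.7 kcal/mol at B3LYP-D3(BJ)/def2-SVP, 22.6 kcal/mol at B3LYP/6-31G(d), 16.2 kcal/mol at PBE0-D3(BJ)/def2-TZVP, 21.4 kcal/mol at ωB97X-D/def2-TZVP and 19.0 kcal/mol at ωB97M-V/def2-TZVP. Some of these values can also be read as a shift from the level that made the geometries. Going down the list, set against B3LYP-D3(BJ)/def2-SVP, B3LYP/6-31G(d)//B3LYP-D3(BJ)/def2-SVP raises the barrier, counted from the separated molecules, by 5.9 kcal/mol; both barriers are in electronic energy in the gas phase. The next entry comes out like this: set against B3LYP-D3(BJ)/def2-SVP, PBE0-D3(BJ)/def2-TZVP//B3LYP-D3(BJ)/def2-SVP moves the barrier, counted from the separated molecules, by 0.5 kcal/mol: the two values count as about the same; both barriers are in electronic energy in the gas phase. For the entry after that, set against B3LYP-D3(BJ)/def2-SVP, ωB97X-D/def2-TZVP//B3LYP-D3(BJ)/def2-SVP raises the barrier, counted from the separated molecules, by 4.7 kcal/mol; both barriers are in electronic energy in the gas phase.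

A solvent model comes last, since a reaction of this kind is run in a solvent of some sort. For toluene, at B3LYP-D3(BJ)/def2-SVP, in electronic energy, the SMD (solvation model based on density) continuum model of toluene in place of the gas phase raises the barrier, counted from the separated molecules, by 1.4 kcal/mol. Acetonitrile gets two treatments. In one, at B3LYP-D3(BJ)/def2-SVP, in electronic energy, the SMD (solvation model based on density) continuum model of acetonitrile in place of the gas phase raises the barrier, counted from the separated molecules, by 2.3 kcal/mol. In the other, at B3LYP-D3(BJ)/def2-SVP, in electronic energy, a conductor-like polarizable continuum model of acetonitrile in place of the gas phase raises the barrier, counted from the separated molecules, by 2.0 kcal/mol.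

Where does the step lead? It ends in the bridged product `CC[C@@]12C=C[C@@H](O1)[C@H](COC(C)=O)O2`. The step shows a 1.2 kcal/mol reaction energy at ωB97M-V/def2-TZVP//B3LYP-D3(BJ)/def2-SVP in the gas phase, in electronic energy, between the minima at the two ends of the path. It also shows a 7.1 kcal/mol reaction energy at B3LYP-D3(BJ)/def2-SVP in the gas phase, in electronic energy, between the minima at the two ends of the path.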